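Bonds to deal with in `CC(=O)OC[N+:3](=[CH2:4])[B-:2](F)(F)[CH2:1]/[CH:6]=[CH:5]/C>>CC(=O)OC[N:3]([CH2:4][C@H:5](C)[CH:6]=[CH2:1])[B:2](F)F`: C5-C4 forms and C1-B2 breaks. The step drawn here, read from left to right, is a transfer of the allyl group from boron to the imine carbon within the adduct of an allylborane with an imine, over a ring of six, giving an aminoborane. On the left side, N3 carries the formal plus charge, a double bond to the methylene carbon C4, an acetoxymethyl group and the boron B2. B2 carries the formal minus charge, two fluorines and C1. C1 is a methylene joined to C6, and C6 is double-bonded to C5, which bears a methyl group and one hydrogen; the methyl group and C1 are trans across that double bond as drawn. C5-C4 joins the methyl-bearing end of the allyl chain to the imine carbon. C5-C6 drops to a single bond and C6-C1 rises to a double bond, leaving a terminal vinyl group on C5. N3-C4 drops to a single bond, and C4 is now a methylene between N3 and C5. In the product C5 is a stereocentre, bearing hydrogen, methyl, C4 and C6. N3 and B2 are neutral as drawn there, and B2 is three-coordinate, with N3 and two fluorines. At the saddle point the reacting atoms C1, B2, N3, C4, C5 and C6 lie as a boat. Every barrier is taken from the reactant at its lowest located minimum; a solvent model enters by single points alone, on the geometries optimised in the gas phase; the barriers told here are electronic energies, all at B3LYP-D3(BJ)/def2-SVP. From the gas phase to a conductor-like polarizable continuum model of toluene this step's barrier goes from 10.4 kcal/mol to 12.0 kcal/mol, and the shift is +1.6 kcal/mol. In the class as counted, 192 steps, a median shift of +1.1 kcal/mol is found, and a span of +0.6 kcal/mol to +1.8 kcal/mol for eight of ten; this step, itself counted, lies within that span. If a further step of this class is in question, add 1.1 kcal/mol to the value in the gas phase, and the result estimates that step's barrier in the conductor-like model of toluene; the margin that goes with the estimate is 0.7 kcal/mol, the farthest that the span runs from its median; the margin is as wide as the shift scatters in the class and says nothing of a model's accuracy; the margin of this class is larger than half of its median shift (0.7 kcal/mol against 1.1 kcal/mol): in eight of ten counted steps the barrier shifts the same way, by +0.6 kcal/mol at one end and +1.8 kcal/mol at the other, so the class gives the direction and not the size. Carried out on this step, the rule gives 10.4 kcal/mol plus 1.1 kcal/mol, that is 11.5 kcal/mol; in the conductor-like model of toluene the calculation finds 12.0 kcal/mol; the two lie 0.5 kcal/mol apart, inside the margin; had nothing been added, 1.6 kcal/mol would lie between the two.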